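Take the drawing and read off what sits at the reacting atoms: `C/[N:8]=[N+:2](\C)[N-:6]C(=O)C(F)(F)F.O=[N+]([O-])[CH:9]=[CH2:1]>>C[N:8]1[N:2](C)[N:6](C(=O)C(F)(F)F)[C@H:9]([N+](=O)[O-])[CH2:1]1`. The step drawn here, read from left to right, is a 1,3-dipolar cycloaddition of an azimine to an alkene.

What do you see on the left? The azimine, `C/[N:8]=[N+:2](\C)[N-:6]C(=O)C(F)(F)F`, is a chain of three nitrogens, and every one of them carries a substituent. N8, at one end, bears a methyl group and is joined to N2 by a double bond. N2, in the middle, bears the second methyl group and the formal positive charge. N6, at the other end, bears the formal negative charge and a trifluoroacetyl group, so a carbonyl carbon stands right next to it, and that carbon in turn carries the trifluoromethyl group. The alkene, `O=[N+]([O-])[CH:9]=[CH2:1]`, is nitroethene. Its double bond joins C9 and C1. C9 bears the nitro group and one hydrogen, and C1 is a methylene end with two hydrogens.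

Which atoms meet? The labels tell you. Each end of the nitrogen chain takes one alkene carbon: N8 meets the methylene end C1, and N6 meets C9, the carbon with the nitro group. Two bonds form: N8-C1 and N6-C9 are new. N8-N2 drops to a single bond, and C1-C9 drops to a single bond. The formal charges on N2 and N6 are gone on the right.

And what is new in the product, `C[N:8]1[CH2:1][C@@H:9]([N+](=O)[O-])[N:6](C(=O)C(F)(F)F)[N:2]1C`? It is a saturated ring of five atoms, three nitrogens in a row closed by two carbons, and C9 now bears its nitro group at a stereocentre.

Counted from the separated molecules: electronic energies, gas phase, geometries from B3LYP-D3(BJ)/def2-SVP throughout. The path computed for this step runs through the exo saddle point. The barrier of this step: 15.6 kcal/mol at B3LYP/def2-SVP; 6.3 kcal/mol at B3LYP-D3(BJ)/def2-SVP; the move, -9.3 kcal/mol. In its class, 162 steps computed alike, the same change comes to -10.3 kcal/mol in the median and to between -11.6 kcal/mol and -8.5 kcal/mol in eight of ten: this step lies inside that span. A next step of this class computed alike: its barrier at B3LYP/def2-SVP plus the class's median, give or take 1.8 kcal/mol, is what to expect at B3LYP-D3(BJ)/def2-SVP: it held in eight of ten or more of these steps. For this step too the sum came within the allowance: 5.3 kcal/mol, 1.0 kcal/mol from its barrier at B3LYP-D3(BJ)/def2-SVP; without the median added the miss is 9.3 kcal/mol; this step is itself among the 162 steps counted. This step's barrier is better taken from ωB97M-V/def2-TZVP, which on the same geometries gives 13.6 kcal/mol.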